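In `OC[c:3]1o[n:8][c:5](O)[cH:4]1>>OC[C:3]12O[N:8]1[C:5](O)=[CH:4]2`, a hydroxymethyl group sits on C3, a hydroxyl group sits on C5, and C4, between them, carries one hydrogen. This step is classed by the bonds that change in it: a carbon-nitrogen bond forms, an aromatic carbon-carbon bond becomes a double bond, an aromatic carbon-carbon bond becomes a single bond, an aromatic carbon-nitrogen bond becomes a single bond, an aromatic carbon-oxygen bond becomes a single bond and an aromatic nitrogen-oxygen bond becomes a single bond; the other members are steps that start from one molecule, taken from two public data sets and computed anew, that share this pattern. Of a structure only the changing bonds, and which of them have an atom in common, decide on membership; 10 non-hydrogen atoms is the largest member's size.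

What is the reactant? It is an isoxazole: a five-membered ring that runs from C3 through the ring oxygen to N8, then on through C5 and C4 and back to C3. N8 carries no hydrogen and no group of its own, and is bonded to the ring oxygen and to C5.

Which atoms become joined? C3 and N8 face each other across the ring, with the oxygen as the one atom between them on one side and C4 and C5 on the other. C3-N8 forms across the ring.

What becomes of the other bonds named in the step? C3-C4 drops to a single bond, C5-N8 drops to a single bond, and C5-C4 rises to a double bond.

What is new in the product? It has two rings that share the C3-N8 bond: a three-membered ring of C3, the oxygen and N8, and a four-membered ring of C3, C4, C5 and N8. C3 now bears the hydroxymethyl group, the oxygen, C4 and N8, and C5 bears its hydroxyl group on the double bond to C4.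

The geometries come from B3LYP-D3(BJ)/def2-SVP; the barriers, electronic energies in the gas phase, count from the minimum at the reactant end of the path. 88.2 kcal/mol at M06-2X/def2-TZVP, 86.8 kcal/mol at ωB97M-V/def2-TZVP: this step's barrier moves by -1.4 kcal/mol between the two. Its class, 33 steps computed alike, has a median of -1.3 kcal/mol for that change, with eight of ten from -1.9 kcal/mol to -1.1 kcal/mol: this step lies inside that span. What carries over to a next step computed alike is the barrier at M06-2X/def2-TZVP plus the class's median, with an allowance of 0.6 kcal/mol, as an estimate of the barrier at ωB97M-V/def2-TZVP: the sum lay that near in eight of ten or more of the steps counted. Left as it stands, this step's 88.2 kcal/mol at M06-2X/def2-TZVP lies 1.4 kcal/mol from its barrier at ωB97M-V/def2-TZVP; the sum with the median, 86.9 kcal/mol, is 0.1 kcal/mol off, within the allowance. The 33 steps counted include this step.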